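Where along its path does the saddle point of this step lie, and how does that place it among the steps of its class?

Begin at the reactant end of the path, where every bond still stands as drawn on the left of this reaction: `[CH:8]#[N+:4][NH-:5].COB(OC)[CH:2]=[CH2:6]>>COB(OC)[C@H:2]1[CH:8]=[N:4][NH:5][CH2:6]1`. The step drawn here, read from left to right, is a 1,3-dipolar cycloaddition of a nitrile imine to an alkene.

Take the nitrile imine, `[CH:8]#[N+:4][NH-:5]`, atom by atom. It is a chain of three heavy atoms. C8 carries one hydrogen and is joined to N4 by a triple bond. N4 bears the formal positive charge and carries no hydrogen. N5, at the other end of the chain, bears the formal negative charge and carries one hydrogen. N4 and N5 are joined by a single bond as drawn. So the ends of the chain are C8 and N5, and the chain carries nothing beyond those two hydrogens.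

Now the alkene, `COB(OC)[CH:2]=[CH2:6]`. Its double bond runs between C2 and C6. C6 is a bare methylene end. C2 carries one hydrogen and a boron atom, and that boron atom carries two methoxy groups. This boron group is the one substituent other than hydrogen on any of the reacting atoms: it sits directly on C2, and C6 across the double bond has none.

Next read across to the product, `COB(OC)[C@H:2]1[CH:8]=[N:4][NH:5][CH2:6]1`. Two bonds form, each joining an end of the chain to an end of the alkene: C8-C2 is a new bond, and N5-C6 is a new bond. C8 is thus bound to the carbon that bears the boron group, and N5 to the methylene carbon. C2-C6 drops to a single bond. C8-N4, triple as drawn on the left, is a double bond as drawn on the right. The line between N4 and N5 is single on both sides of the drawing. C2 keeps its hydrogen and its boron group and is drawn with a defined configuration, C8 keeps its hydrogen, and N5 keeps its hydrogen. Drawn on the right, C2, C8, N4, N5 and C6 make up one ring of five atoms.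

Between the two ends, the path crosses a saddle point at which the reacting atoms form a ring of five atoms.

At B3LYP-D3(BJ)/def2-SVP in the gas phase: electronic energies, counted from the complex of the two partners; a bond's progress is the share made of its change in Wiberg bond order between the path's two ends. 8.8 kcal/mol is the barrier, -52.6 kcal/mol the reaction energy. The saddle point in numbers: C8-C2 2.41 Å (bond order 0.21) and N5-C6 2.29 Å (bond order 0.27). The 273 steps of its class, computed alike, have a median of 23% for how far the two forming bonds have come at the saddle point, and eight of ten lie between 19% and 26%; here it is 24% on the mean: this step lies inside that span. Up to a reaction energy of -56.0 kcal/mol, their median, these steps make up the more downhill half, with saddle points at a median of 22%; the other half at 25%: in this class the bonds have come less far at the saddle points of the more downhill steps; this step is of the less downhill half. Beside two other classes computed alike, from the most downhill on, each with its median reaction energy and the median of how far the bonds have come at its saddle points: this step's own class, 273 steps: -56.0 kcal/mol, 23%; 434 steps of the kind a 1,3-dipolar cycloaddition of an azide to an alkene: -21.0 kcal/mol, 35%; 67 steps of the kind a [1,7]-sigmatropic hydrogen shift: -3.7 kcal/mol, 49%.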